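Look at what sits on the reacting atoms in `O=c1o[cH:7][cH:6][cH:2][c:5]1C(F)(F)F.CS[C:1]#[C:9]C>>CS[C:1]1=[C:9](C)[C@:5]2(C(F)(F)F)C(=O)O[C@H:7]1[CH:6]=[CH:2]2`. On the pyrone ring, C5 carries the trifluoromethyl group and stands next to the carbonyl carbon, while C7 carries a hydrogen and stands next to the ring oxygen. Between them lie C6 and C2. The pyrone is a six-membered ring. On the alkyne, C1 carries the methylthio group and C9 carries a methyl group. As drawn, from left to right, this step is a Diels-Alder reaction of a 2-pyrone with an alkyne. Two bonds form: C5-C9 and C7-C1. In the product as drawn, C1 and C9 are joined by a double bond, and C6 and C2 are too, with the lactone bridge spanning C5 and C7.

Which of the two new bonds would you back? Before any number, take a forecast made from the structures alone. The forecaster reasoned that C7-C1 would form first, since C7 would be the most reactive end of the pyrone. The forecaster thought that the trifluoromethyl group on C5 would delay C5-C9. And what about the height of the climb? The forecaster reasoned that the barrier would stem from the stabilisation lost by the pyrone and from an alkyne that would react reluctantly. The forecaster concluded that the transition state would be central and that the path would run in one stage.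

Now to the calculation, with two conventions for you to keep in mind. Throughout, unless something else is named, an energy here is an electronic energy at B3LYP-D3(BJ)/def2-SVP in the gas phase, and a barrier is counted from the complex of the two partners. Likewise, by bond order is meant the Wiberg bond order in the IAO basis, by charge the IAO charge.

Start with the distances C5-C9 and C7-C1: 24% into the stretch of the path in which the bonds change, the electronic energy at B3LYP-D3(BJ)/def2-SVP in the gas phase stands at 24.5 kcal/mol above the complex of the two partners; C5-C9 is 2.58 Å long (bond order 0.13), C7-C1 is 2.28 Å long (0.21).

Where does the transition state lie? The transition state comes at 37% of the stretch of the path in which the bonds change. The blind forecast that the transition state would be central does not hold: judged by how far the bond changes have come at the transition state, 33% on average (under 40% early, over 60% late), the transition state is early; the per cent of the stretch says where it lies on the way, which is another measure.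

How high is that point? In the calculation you find a barrier of 29.4 kcal/mol in electronic energy above the complex of the two partners at ωB97M-V/def2-TZVP//B3LYP-D3(BJ)/def2-SVP in the gas phase. Beside it stands a barrier of 26.8 kcal/mol in electronic energy above the complex of the two partners at B3LYP-D3(BJ)/def2-SVP in the gas phase. The blind forecast of 27.0 kcal/mol for the barrier in electronic energy above the complex of the two partners at B3LYP-D3(BJ)/def2-SVP in the gas phase was 0.2 kcal/mol too high, which counts as a hit.

Turn now to the two new bonds and their sequence. The blind forecast that C7-C1 would change before C5-C9 along the path has the numbers leaning in its favour: they put C7-C1 ahead, though not by enough on every measure for a firm call. And the shape of the path as a whole? The forecast that the path would run in one stage holds: along the path the bonds change in one stage.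

Look at C5-C9 and C7-C1 once more, down the other side: 97% into the stretch of the path in which the bonds change, the electronic energy at B3LYP-D3(BJ)/def2-SVP in the gas phase stands at 10.1 kcal/mol below the complex of the two partners; C5-C9 is 1.73 Å long (bond order 0.86), C7-C1 is 1.55 Å long (0.96). The point at 97% of that stretch is not the path's end: its energy stands 16.2 kcal/mol above the minimum at the product end of the path. The calculation gives a reaction energy of -26.3 kcal/mol in electronic energy between the minima at the two ends of the path at B3LYP-D3(BJ)/def2-SVP in the gas phase.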